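`Fc1ccccc1[C:4]#[N+:7][S-:9].CS[CH:5]=[CH2:3]>>CS[C@@H:5]1[C:4](c2ccccc2F)=[N:7][S:9][CH2:3]1`

`C1COC([C:4]#[N+:7][S-:9])O1.CS[CH:5]=[CH2:3]>>CS[C@@H:5]1[C:4](C2OCCO2)=[N:7][S:9][CH2:3]1`

The pair shown is made of two reactions of a single class: each time, from left to right as drawn, a 1,3-dipolar cycloaddition of a nitrile sulfide to an alkene.

In both reactions the alkene on the left-hand side is methyl vinyl sulfide, with its methylthio group on C5 and C3 as the methylene end, and the other molecule contains the same three-atom chain, C4, N7 and S9. The left-hand side of the 2-fluorophenyl member and that of the 1,3-dioxolan-2-yl member each hold two separate molecules, and each nitrile sulfide has a formal plus charge on N7 and a formal minus charge on S9. The right-hand side of each member is one neutral molecule. It contains a five-membered ring of three carbons, one nitrogen and one sulfur. The ring runs from C5 through C4, N7, S9 and C3 back to C5. Two bonds form, C4-C5 and S9-C3. C5-C3 drops to a single bond, and C4-N7, drawn triple on the left-hand side, is drawn double on the right-hand side. The one group changed is the group on C4: in the 2-fluorophenyl member it is joined through the ring carbon next to the carbon bearing fluorine, and in the 1,3-dioxolan-2-yl member through the ring carbon between its two oxygens. On each side of each member this group sits directly on C4, an atom whose bonds change.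

The same structures, optimised at B3LYP-D3(BJ)/def2-SVP, are used for both kinds of energy, and the harmonic frequencies come from that level; right-hand side less left-hand side, taken between the separate, relaxed molecules of the two sides: that is either member's reaction energy; the four reaction energies are computed at B3LYP-D3(BJ)/def2-SVP for the gas phase; two reaction energies within 1.0 kcal/mol of each other are too close to call; otherwise the more negative one is named as the lower; in the zero-point-corrected energy each molecule's electronic energy is raised by the zero-point energy of its harmonic vibrations.

The 2-fluorophenyl member has a reaction energy of -44.6 kcal/mol in electronic energy, the 1,3-dioxolan-2-yl member one of -48.7 kcal/mol: the 1,3-dioxolan-2-yl member is lower in reaction energy by 4.1 kcal/mol.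

In the zero-point-corrected energy the reaction energy of the 2-fluorophenyl member is -41.0 kcal/mol and that of the 1,3-dioxolan-2-yl member -44.8 kcal/mol: a difference of 3.8 kcal/mol, and the 1,3-dioxolan-2-yl member lies lower.

Subtracting the 2-fluorophenyl member's reaction energy from the 1,3-dioxolan-2-yl member's gives the energy of a formal exchange: the 1,3-dioxolan-2-yl member's reaction forwards, the 2-fluorophenyl member's backwards.

The shifts from electronic energy to the zero-point-corrected energy are +3.6 kcal/mol (the 2-fluorophenyl member) and +3.9 kcal/mol (the 1,3-dioxolan-2-yl member): the difference goes from -4.1 kcal/mol to -3.8 kcal/mol, a change of 0.3 kcal/mol.

In this class, where 1,143 pairs of 638 reactions are counted, one reaction energy shifts by 3.8 kcal/mol and a pair's difference by 0.3 kcal/mol (median sizes); in eight pairs out of ten the difference changes by 0.7 kcal/mol at most; for the 887 pairs that can be ranked in electronic energy, the ranking in the zero-point-corrected energy is the same in 841, reversed in none and too close to call in 46; the pairs counted for the class include this pair.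

Looking ahead to the next pair of this class, the difference in the zero-point-corrected energy can be put equal to the one in electronic energy, a rule that is off by 0.7 kcal/mol or less eight times out of ten; in 841 of the 887 ranked pairs the lower member stays the same; for a single reaction energy the median shift is 3.8 kcal/mol: at least twice a difference's 0.3 kcal/mol; what is measured is the change of the kind of energy, not the error of the harmonic treatment.

For this pair the rule is off by 0.3 kcal/mol, a miss within the 0.7 kcal/mol that covers eight pairs in ten; in electronic energy as in the zero-point-corrected energy, the lower reaction energy belongs to the 1,3-dioxolan-2-yl member.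

How often such an estimate holds was counted on some computed cases of the class; for further cases it may hold less often.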